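`[N-:8]=[N+:6]=[O:1].C1CC1[CH:5]=[CH2:4]>>C1CC1[C@@H:5]1[N:8]=[N:6][O:1][CH2:4]1`

`[N-:8]=[N+:6]=[O:1].CC(C)C[CH:5]=[CH2:4]>>CC(C)C[C@@H:5]1[N:8]=[N:6][O:1][CH2:4]1`

As drawn, from left to right, either reaction is a 1,3-dipolar cycloaddition of nitrous oxide to an alkene.

Same in both: nitrous oxide is the three-atom partner, the chain N8, N6, O1, drawn with a negative charge on N8 and a positive charge on N6, and the other partner is a terminal alkene, with C4 as its methylene end and C5 as its substituted carbon. Two bonds form, O1-C4 and N8-C5. As drawn, O1-N6 drops to a single bond and C4-C5 drops to a single bond. Every atom of both partners stays in the product. The one thing changed is the group on C5, an atom that gains a bond: the cyclopropyl member has a three-membered carbon ring attached there through one ring carbon, and the isobutyl member has a methylene carbon attached there, which carries a carbon with two methyl groups. Each product is a ring of five atoms, C5, N8, N6, O1, C4, with a nitrogen-nitrogen double bond and its member's group still on C5.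

The geometries come from the gas phase for both media; every barrier below is an electronic energy at B3LYP-D3(BJ)/def2-SVP; two barriers that lie 1.0 kcal/mol or less apart count as too close to call; the zero of both barriers is the separated molecules.

The barriers in the gas phase are 24.8 kcal/mol for the cyclopropyl member and 23.7 kcal/mol for the isobutyl member: the two lie 1.1 kcal/mol apart, and the isobutyl member has the lower barrier.

In a conductor-like polarizable continuum model of toluene one finds a barrier of 24.9 kcal/mol for the cyclopropyl member and of 23.7 kcal/mol for the isobutyl member: the isobutyl member has the lower one, by 1.2 kcal/mol.

The cyclopropyl member's barrier moves by +0.1 kcal/mol from the gas phase to the conductor-like model of toluene, the isobutyl member's by 0.0 kcal/mol; the isobutyl member's barrier less the cyclopropyl member's makes a gap of -1.1 kcal/mol before the change and of -1.2 kcal/mol after, a move of 0.1 kcal/mol.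

For the 107 pairs counted in this class, which 124 reactions make up, 0.2 kcal/mol is the median size of a barrier's move and 0.3 kcal/mol that of a gap's; eight of ten gaps move by 0.6 kcal/mol or less; the order that is called in the gas phase, in 56 pairs, stands in the conductor-like model of toluene in 54, is turned round in none and is too close to call in 2; this pair is one of those counted.

Turning to a further pair of the class, what the gap is in the gas phase serves as the estimate in the conductor-like model of toluene, and 0.6 kcal/mol is what eight of ten keep within; the barriers themselves move no further in this class: 0.2 kcal/mol in the median against 0.3 kcal/mol; how true the continuum model is lies outside these numbers.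

Here the gap moves by 0.1 kcal/mol and so lies within the 0.6 kcal/mol that eight of ten keep; the order of the two holds, with the isobutyl member the lower in the gas phase as in the conductor-like model of toluene.

How often such an estimate holds was counted on some computed cases of the class; for further cases it may hold less often.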